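Look at the groups on the reacting atoms in `CC[N:1]=[N+:9]=[N-:7].CS(=O)(=O)/[CH:4]=[CH:8]/C>>CC[N:1]1[N:9]=[N:7][C@H:4](S(C)(=O)=O)[C@H:8]1C`. C4 carries the methylsulfonyl group, C8 carries a methyl group, and N1 of the azide carries an ethyl group. Two bonds form, N1-C8 and N7-C4, and the product ring holds five atoms: N1, N9, N7, C4 and C8. Now compare the second member, `CC[N:1]=[N+:9]=[N-:7].C/[CH:8]=[CH:4]/C>>CC[N:1]1[N:9]=[N:7][C@@H:4](C)[C@@H:8]1C`, where C4 carries a methyl group. That is the one change, and it sits directly on an atom that gains a bond.

What would you guess from the drawings alone? The forecaster reasoned that the filled orbital of the azide would interact with the empty orbital of the alkene. It expected the sulfonyl group to lower that empty orbital. It thought that the larger coefficient of that orbital would sit on C8 and, mistakenly, that N7 would prefer that carbon, when in fact the nucleophilic end of the azide is the substituted nitrogen, N1. From that mistaken premise, the forecaster reasoned that bonding N7 to C4 would forfeit part of the gain. It judged that partly anionic character forming at C4 would be stabilised and that this help would outweigh the supposed mismatch. The forecaster concluded that the methylsulfonyl member would have the lower barrier, and it guessed how wide the gap would be.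

Energies are given in electronic energy at ωB97M-V/def2-TZVP//B3LYP-D3(BJ)/def2-SVP in the gas phase and a barrier is counted from the separated molecules, unless something else is named. The blind forecast that the methylsulfonyl member would have the lower barrier holds: the barrier in electronic energy above the separated molecules at ωB97M-V/def2-TZVP//B3LYP-D3(BJ)/def2-SVP in the gas phase for the methylsulfonyl member, 15.3 kcal/mol, is lower than that for the methyl member, 20.6 kcal/mol. As for the margin, the blind forecast of 3.0 kcal/mol for the gap by which the methylsulfonyl member would lie below the other, both barriers taken in electronic energy above the separated molecules at ωB97M-V/def2-TZVP//B3LYP-D3(BJ)/def2-SVP in the gas phase, came out 2.3 kcal/mol too small. Going from one member to the other, the barrier in electronic energy above the separated molecules at ωB97M-V/def2-TZVP//B3LYP-D3(BJ)/def2-SVP in the gas phase of the methylsulfonyl member lies 5.3 kcal/mol below that of the methyl member.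

Where does each step end? The reaction energy in electronic energy between the separate, relaxed molecules of the two sides at ωB97M-V/def2-TZVP//B3LYP-D3(BJ)/def2-SVP in the gas phase for the methyl member, -32.4 kcal/mol, and that for the methylsulfonyl member, -32.8 kcal/mol, are about the same.

Now open the transition states, where the reacting atoms form a ring of five atoms. The bond orders are of Wiberg's kind, in the IAO basis, at B3LYP-D3(BJ)/def2-SVP. In the calculation, the transition state is early in both members.

The changed group stands on C4. The next bond to ask about is N7-C4. N7-C4 at the transition state of the methyl member, 2.16 Å, is shorter than that bond at the transition state of the methylsulfonyl member, 2.23 Å. How far has that bond come? The share of its change in bond order that N7-C4 has made at the transition state of the methyl member, 35%, and that at the transition state of the methylsulfonyl member, 32%, are about the same.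

Then take N1-C8, the bond at the carbon with the methyl group in both members. N1-C8 at the transition state of the methylsulfonyl member, 2.08 Å, is shorter than that bond at the transition state of the methyl member, 2.18 Å. For its bond order, N1-C8 has covered 32% of the way to its product bond order at the transition state of the methyl member, and N1-C8 has covered 37% of the way to its product bond order at the transition state of the methylsulfonyl member.

You can also set the two forming bonds side by side inside each member. N1-C8 at the transition state of the methyl member, 2.18 Å, and N7-C4, 2.16 Å, are about the same. Turning to the sulfonyl case, N7-C4 at the transition state of the methylsulfonyl member, 2.23 Å, is longer than N1-C8, 2.08 Å.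

And the distances at the transition state: which one goes along with the barrier here?

In this pair the lower barrier in electronic energy above the separated molecules at ωB97M-V/def2-TZVP//B3LYP-D3(BJ)/def2-SVP in the gas phase goes with the shorter N1-C8 distance at the transition state.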